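What the forecaster had to work from was a pair of drawn structures, the list of bonds that change, and the question asked; no energy, no optimised geometry and no electron distribution was available to it. As to the two molecules, partner A is `C[C:3]#[N+:9][N-:7]c1ccccc1`, which bears C3, N7 and N9, and partner B is `C[C:6]#[C:4]OC`, which bears C4 and C6. The drawn reaction is `C[C:3]#[N+:9][N-:7]c1ccccc1.CO[C:4]#[C:6]C>>CO[c:4]1[n:7](-c2ccccc2)[n:9][c:3](C)[c:6]1C`. In partner A the carbon C3 is joined to the formally cationic N9, which in turn is joined to the formally anionic N7, and N7 carries the phenyl ring. In partner B the carbon C4 bears the methoxy group and C6 a methyl group. C3-C6 forms and N7-C4 forms, so a five-membered ring closes, and the product is drawn as `COc1c(C)c(C)nn1-c1ccccc1`.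

The forecaster reasoned that the methoxy group would push electron density through the triple bond onto C6. It reasoned that C6 would then be the nucleophilic carbon of partner B and C4 the electrophilic one. In partner A, the forecaster pictured N7 as the nucleophilic end and C3 as the electrophilic end. The forecaster concluded that the pairing of C3 with C6 and of N7 with C4 should be the charge-matched one. It expected the strongest frontier-orbital overlap at the carbon-carbon contact, and it therefore expected a tighter C3-C6 distance than N7-C4 distance at the saddle point. The forecaster thought that the strong release of heat on making the ring should place the transition state near the reactants, with both contacts expected to be still stretched. The forecaster judged that additions of this kind should run quickly, and it guessed its barrier on that ground.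

The geometry comes first among the computed results. The optimised saddle point has C3-C6 measuring 2.42 Å at the transition state. The forecast of 2.20 Å for C3-C6 came out 0.22 Å too short. The other contact of the closing ring appears as N7-C4 measuring 2.37 Å. For this nitrogen-carbon distance, the forecast of 2.60 Å for N7-C4 came out 0.23 Å too long.

How much bonding these distances carry is a separate matter, and a convention is needed for it: the charges are IAO charges and the bond orders are of Wiberg's kind, in the IAO basis, at B3LYP-D3(BJ)/def2-SVP. By that count, the bond order of C3-C6 at the transition state, 0.18, and that of N7-C4, 0.17, are about the same. Set against the product, the two forming bonds have made 14% of their change in bond order on average at the transition state. On the position of the saddle point along the path, the blind forecast that the transition state would be early holds: the transition state is early.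

The energies remain, and their convention is stated once: barriers are counted from the complex of the two partners; unless something else is named they are given in enthalpy, in the gas phase, at ωB97M-V/def2-TZVP//B3LYP-D3(BJ)/def2-SVP. The ring closure is computed with a reaction energy of -106.2 kcal/mol in enthalpy between the minima at the two ends of the path at ωB97M-V/def2-TZVP//B3LYP-D3(BJ)/def2-SVP in the gas phase. The climb itself depends on the functional, with a barrier in enthalpy above the complex of the two partners at B3LYP-D3(BJ)/def2-SVP in the gas phase that comes to 11.7 kcal/mol and a barrier in enthalpy above the complex of the two partners at M06-2X/6-311+G(d,p)//B3LYP-D3(BJ)/def2-SVP in the gas phase that comes to 15.2 kcal/mol. The reference treatment yields a barrier in enthalpy above the complex of the two partners at ωB97M-V/def2-TZVP//B3LYP-D3(BJ)/def2-SVP in the gas phase that comes to 13.5 kcal/mol. The blind forecast of 12.0 kcal/mol for the barrier in enthalpy above the complex of the two partners at ωB97M-V/def2-TZVP//B3LYP-D3(BJ)/def2-SVP in the gas phase came out 1.5 kcal/mol too low, which counts as a hit.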